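`[CH2:2]=[S+:1][O-:5].C/[CH:7]=[CH:6]\c1cccc(C#N)c1`

Two bonds to make, C2-C6 and O5-C7, and this is the step: `[CH2:2]=[S+:1][O-:5].C/[CH:7]=[CH:6]\c1cccc(C#N)c1>>C[C@@H:7]1[O:5][S:1][CH2:2][C@@H:6]1c1cccc(C#N)c1`. The step drawn here, read from left to right, is a 1,3-dipolar cycloaddition of a sulfine (a thiocarbonyl oxide) to an alkene.

Left side, two molecules. The sulfine is a methylene carbon, C2, double-bonded to sulfur S1, with oxygen O5 also on S1; S1 is drawn with a formal plus charge and O5 with a formal minus. The alkene has its double bond between C6 and C7. C7 carries a methyl group and one hydrogen. C6 carries one hydrogen and a phenyl ring with a cyano group meta to the point of attachment. Methyl and aryl are drawn on the same side of the double bond.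

Bond changes beyond the two new ones: C2-S1 drops to a single bond, and C6-C7 drops to a single bond. No pair of atoms comes apart.

Right side, one neutral molecule with no formal charges. It has a saturated five-membered ring of one oxygen, one sulfur and three carbons, running O5, S1, C2, C6, C7 and closed by the new O5-C7 bond. C2 is now a ring methylene between S1 and C6. C6 and C7 are both stereocentres, each drawn with a defined configuration.

Electronic energies in the gas phase are used throughout; one set of geometries, optimised at B3LYP-D3(BJ)/def2-SVP, serves both levels; reaction energies are differences between the separate, relaxed molecules of the two sides. For this step the calculation gives a reaction energy of -46.6 kcal/mol at B3LYP-D3(BJ)/def2-SVP and of -38.2 kcal/mol at ωB97M-V/def2-TZVP, a shift of +8.4 kcal/mol. Over 512 counted steps of this class, the shift has its median at +8.1 kcal/mol; +6.5 kcal/mol to +9.6 kcal/mol holds eight of ten; this step, one of those counted, lies inside that span. With a further step of this class in hand, the estimate of the reaction energy at ωB97M-V/def2-TZVP is the value at B3LYP-D3(BJ)/def2-SVP plus 8.1 kcal/mol, with a margin of 1.6 kcal/mol, that span's farthest reach from its median; it is the shift's spread that the margin measures: how near either level comes to the true value is another matter. For this step the rule yields -46.6 kcal/mol plus 8.1 kcal/mol, that is -38.5 kcal/mol, against -38.2 kcal/mol at ωB97M-V/def2-TZVP, 0.3 kcal/mol away, inside the margin.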